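Let us begin with what the forecaster had in front of it: the structures, the bonds that change, the level, the medium and the question. It had no number from the calculation, neither an energy nor a length. We put the same drawing on our board: `CO[C@:1]1(C(C)C)[CH:3]=[CH:5][C:6]1=O>>CO/[C:1](C(C)C)=[CH:3]/[CH:5]=[C:6]=O`.

The step drawn here, read from left to right, is an electrocyclic ring opening of a cyclobutenone to a vinylketene.

We keep the ring on the left of the board and the open chain on the right, and we read the drawing slowly. The reactant is a four-membered ring. C1 carries a methoxy group and an isopropyl group, C6 carries the carbonyl oxygen, and C3 and C5 share the ring double bond. Going from left to right, C6-C1 breaks, C3-C1 rises to a double bond, C6-C5 rises to a double bond, and C5-C3 drops to a single bond.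

The forecaster judged the substitution at C1 to be the decisive feature. It inferred from the drawn product that the methoxy group would rotate outward and that the isopropyl group would rotate inward. The forecaster argued that an outward oxygen lone pair should mix favourably with the developing pi system as the bond lengthens. It thought that the inward isopropyl group would cost something but would be tolerated far better than the donor. The forecaster concluded that the barrier should sit well beneath that of the unsubstituted ring. It reasoned that a donor assisting the cleavage should keep the transition state from being late. It also reasoned that the outward donor should pull the breaking bond somewhat earlier. The forecaster guessed a figure for the barrier and a figure for C6-C1 at the transition state, and it expected a central geometry.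

Now we turn to the calculation and start with the energies. The level is PBE0-D3(BJ)/def2-TZVP//B3LYP-D3(BJ)/def2-SVP in the gas phase and the energies are given in free energy (low modes after Grimme, 1 atm), unless something else is named; a barrier is counted from the reactant at its lowest located minimum. We sketch the path across the board, and the path has a single stage. How high is the climb from the ring? The calculation gives a barrier in free energy (low modes after Grimme, 1 atm) above the reactant at its lowest located minimum at PBE0-D3(BJ)/def2-TZVP//B3LYP-D3(BJ)/def2-SVP in the gas phase that comes to 23.8 kcal/mol.

The blind forecast of 26.0 kcal/mol for the barrier in free energy (low modes after Grimme, 1 atm) above the reactant at its lowest located minimum at PBE0-D3(BJ)/def2-TZVP//B3LYP-D3(BJ)/def2-SVP in the gas phase lies 2.2 kcal/mol over the calculated value.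

For the step as a whole, from the ring to the open chain, the calculation has a -7.5 kcal/mol reaction energy in free energy (low modes after Grimme, 1 atm) between the separate, relaxed molecules of the two sides at PBE0-D3(BJ)/def2-TZVP//B3LYP-D3(BJ)/def2-SVP in the gas phase.

Next we ask how wide the ring has opened at the top of the climb. Along the breaking bond we read C6-C1 at 1.59 Å at the reactant end of the path, and then C6-C1 at 2.13 Å at the transition state.

The forecast of 2.08 Å for C6-C1 is 0.05 Å shorter than the calculated value and counts as a hit.

We now start a second column on the board. Charges are IAO charges and bond orders are Wiberg bond orders in the IAO basis, at B3LYP-D3(BJ)/def2-SVP. At one end of the breaking bond we write C6 with a charge of 0.34 e at the reactant end of the path and C6 with a charge of 0.34 e at the transition state. At the other end we write C1 with a charge of 0.17 e at the reactant end of the path and C1 with a charge of 0.14 e at the transition state.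

Then we take the four changing bonds in turn, all at the top of the climb. The breaking bond shows C6-C1 with a bond order of 0.38, and C6-C1 has made 59% of its change in bond order. The other three bonds on our list appear as C6-C5 with a bond order of 1.35, C3-C1 with a bond order of 1.29 and C5-C3 with a bond order of 1.42.

What, then, is the look of the saddle point? The blind forecast that the transition state would be central holds: this is a central transition state.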